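Start with the groups on the reacting atoms, as drawn in `COC(=O)[N-:4]/[N+:9](C)=[N:3]/C.CC(=O)[C:1]#[CH:2]>>COC(=O)[N:4]1[N:9](C)[N:3](C)[CH:2]=[C:1]1C(C)=O`. As drawn, from left to right, this step is a 1,3-dipolar cycloaddition of an azimine to an alkyne. The azimine is a chain of three nitrogens, and each one carries a substituent. N4 at one end bears the methoxycarbonyl group and the formal negative charge. N9 in the middle bears a methyl group and the formal positive charge. N3 at the other end bears a methyl group and is joined to N9 by a double bond. So the two ends of the azimine differ: a methyl group on one, a carbonyl group directly attached on the other. The alkyne is terminal. C2 bears a hydrogen, and C1 bears the acetyl group, whose carbonyl carbon is attached directly to C1. Its two ends differ as well, so two pairings of ends can be drawn. The pairing in this step puts N3 on C2 and N4 on C1. Two bonds form, and both are new bonds between the two molecules: N3-C2 and N4-C1. N9 itself gains no new partner. N3-N9 drops to a single bond. C2-C1 goes from a triple bond to a double bond. What is new in the product is a five-membered ring of three nitrogens and two carbons, with no formal charge left on it. N3 and N4 now each have three single bonds, C1 keeps its acetyl group and C2 its hydrogen, and these two carbons are joined by the ring's double bond. Gas phase, electronic energies, barriers from the complex of the two partners; the geometries come from B3LYP-D3(BJ)/def2-SVP. The two molecules first bind to a complex that lies 12.1 kcal/mol below them at B3LYP-D3(BJ)/def2-SVP; from the separated molecules the saddle point stands at 0.2 kcal/mol: the barriers here count from the complex, where the climb starts. The depth of the complex is no sharp number here: in a double-zeta basis close partners borrow each other's basis functions, and that lowers both the complex and the transition state by a few kcal/mol against the separated molecules. This step's barrier reads 12.3 kcal/mol at B3LYP-D3(BJ)/def2-SVP and 17.2 kcal/mol at ωB97M-V/def2-TZVP, a move by +4.9 kcal/mol. In its class, 304 steps computed alike, the same change comes to +3.1 kcal/mol in the median and to between +1.9 kcal/mol and +4.6 kcal/mol in eight of ten: this step lies over the upper end of that span. For a next step of this class computed alike: add the class's median to the barrier at B3LYP-D3(BJ)/def2-SVP and allow for 1.5 kcal/mol: in eight of ten or more of these steps the sum lay that near the barrier at ωB97M-V/def2-TZVP. This step's own sum, 15.4 kcal/mol, misses its barrier at ωB97M-V/def2-TZVP by 1.8 kcal/mol: more than the allowance; without the median added the miss is 4.9 kcal/mol; this step is itself among the 304 steps counted.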